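Groups at the reacting atoms, as drawn: in `COC[C:4]#[N:1]` the cyano carbon C4 carries a methoxymethyl group, and N1 is the terminal nitrogen of the cyano group. In `[CH:6]#[N+:3][CH2-:7]` the end carbon C6 carries one hydrogen and the end carbon C7 carries two, with N3 between them. The whole step: `[CH:6]#[N+:3][CH2-:7].COC[C:4]#[N:1]>>COC[C:4]1=[N:1][CH2:7][N:3]=[CH:6]1`. The step drawn here, read from left to right, is a 1,3-dipolar cycloaddition of a nitrile ylide to a cyano group.

The left side has two molecules: the ylide, with a formal positive charge on N3 and a formal negative charge on C7, and the neutral nitrile. The right side has one molecule, `COC[C:4]1=[N:1][CH2:7][N:3]=[CH:6]1`, a neutral five-membered ring made of C4, N1, C7, N3 and C6. Two bonds form: C6-C4 links one end of the ylide to the cyano carbon, and C7-N1 links the other end to the cyano nitrogen. No bond breaks. C4-N1 is a triple bond in the nitrile and a double bond in the ring, and the ylide's carbon-nitrogen triple bond likewise appears as a double bond in the ring.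

The level is B3LYP-D3(BJ)/def2-SVP in the gas phase, for geometries and harmonic frequencies too; each reaction energy is the difference between the separate, relaxed molecules of the two sides: what the product side has, less what the reactant side has; the class is one in which two molecules become one; free energies are for ideal gases at 298.15 K, each species at 1 atm. This step's reaction energy is -62.7 kcal/mol in electronic energy and -44.3 kcal/mol in free energy: a correction of +18.4 kcal/mol. +14.2 kcal/mol is the entropy term by itself: two freely moving molecules have become one, which trades translation and rotation for vibration; the rest of the correction, +4.2 kcal/mol, is zero-point energy and thermal enthalpy. Across all classes, over 22,021 computed steps in which two molecules become one (none larger than 28 non-hydrogen atoms), the middle one of the corrections is +18.1 kcal/mol; four in five stay between +16.1 kcal/mol and +19.7 kcal/mol; for a step whose class is not counted, that gives: electronic reaction energy plus 18.1 kcal/mol, margin 2.0 kcal/mol. That margin comes from the classes counted, most of them cycloadditions, and does not hold for every class: many steps that join two molecules add only about 15 kcal/mol. In this class by itself 39 steps are counted: a median correction of +18.8 kcal/mol, with four in five from +18.3 kcal/mol to +19.8 kcal/mol; the step told here stands inside that range. With the class known, add 18.8 kcal/mol to a further step's electronic reaction energy to get the one in free energy, with a margin of 1.0 kcal/mol (how far that range reaches from its median); the two margins come from how far the corrections scatter; the error of the level itself is in neither. Here the rule by the count of molecules yields -44.6 kcal/mol and the calculation -44.3 kcal/mol: a gap of 0.3 kcal/mol, inside that rule's margin of 2.0 kcal/mol. With the class known, -62.7 kcal/mol plus 18.8 kcal/mol comes to -43.9 kcal/mol, which leaves 0.4 kcal/mol to the computed -44.3 kcal/mol, inside the class's margin of 1.0 kcal/mol; of the two the rule by the count of molecules lands nearer.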